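Step to read: `[F:1][C:6][Cl:3].C[SiH:8](C)c1cccc([N+](=O)[O-])c1>>C[Si:8](C)(c1cccc([N+](=O)[O-])c1)[C@H:6]([F:1])[Cl:3]`. Bonds to make: C6-Si8 and C6-H8. Bond to break: Si8-H8. The step drawn here, read from left to right, is an insertion of a singlet carbene into the Si-H bond of a hydrosilane.

The carbene is `[F:1][C:6][Cl:3]`: C6 carries one fluorine, F1, and one chlorine, Cl3, and as drawn it has just these two bonds. The hydrosilane is `C[SiH:8](C)c1cccc([N+](=O)[O-])c1`. Its silicon, Si8, bears two methyl groups, H8 and an aryl ring. That ring is a benzene ring of six carbons with a nitro group meta to Si8. The nitro group is drawn with a formal plus on nitrogen and a formal minus on one oxygen, and each reactant is neutral overall. H8 is the one hydrogen on silicon, and the carbene brings no hydrogen of its own.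

The product is `C[Si:8](C)(c1cccc([N+](=O)[O-])c1)[C@H:6]([F:1])[Cl:3]`, a single molecule of fifteen non-hydrogen atoms: twelve from the silane and three from the carbene. H8 and Si8 are no longer bonded to each other, and each of them is now bonded to C6. C6 has four bonds in the product, to F1, Cl3, the former H8 and Si8, and these are four different substituents. C6 is a stereocentre, and the product is drawn as one configuration. Si8 has four bonds on each side of the arrow, with C6 in the place of H8.

In this class two molecules become one; geometries, harmonic frequencies and energies are all computed at B3LYP-D3(BJ)/def2-SVP in the gas phase; both reaction energies are differences between the separate, relaxed molecules of the two sides, product side less reactant side; free energies are for ideal gases at 298.15 K, each species at 1 atm; the entropy term of a correction is minus that temperature times the change of entropy, so a loss of entropy gives it a plus sign. The correction of this step is +17.2 kcal/mol: its reaction energy is -75.3 kcal/mol in electronic energy and -58.1 kcal/mol in free energy. +12.9 kcal/mol is the entropy term by itself: two freely moving molecules have become one, which trades translation and rotation for vibration; the rest of the correction, +4.3 kcal/mol, is zero-point energy and thermal enthalpy. Whatever the class, over 30,148 computed steps in which two molecules become one, the largest with 28 non-hydrogen atoms, +18.1 kcal/mol is the median correction, and from +16.0 kcal/mol to +19.8 kcal/mol lie four in five; a step of an unknown class can go by the rule by the count of molecules: add 18.1 kcal/mol to its electronic reaction energy, with a margin of 2.1 kcal/mol. The margin is too narrow for some kinds of joining, though, whose correction is only about 15 kcal/mol. Within the class, over 41 counted steps, the correction has its median at +16.6 kcal/mol; +15.4 kcal/mol to +18.3 kcal/mol holds four of five; this step's own correction lies inside that range. The class's own rule puts the reaction energy in free energy of a further step of the class at its electronic reaction energy plus 16.6 kcal/mol, margin 1.7 kcal/mol, which is that range's greatest distance from the median and holds at least four in five of the counted corrections; the margins told here describe the correction's spread, not the reaction energy's accuracy. Here the rule by the count of molecules yields -57.2 kcal/mol and the calculation -58.1 kcal/mol: a gap of 0.9 kcal/mol, inside that rule's margin of 2.1 kcal/mol. With the class's median instead, -75.3 kcal/mol plus 16.6 kcal/mol makes -58.7 kcal/mol, 0.6 kcal/mol away from the computed -58.1 kcal/mol, inside the class's margin of 1.7 kcal/mol; here the class's rule comes nearer.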